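`CO[C:3]1=[C:8](c2ccncc2)[CH2:5][O:4][C:2](=O)[CH2:6]1>>CO[C:3]([C:8](c1ccncc1)=[CH2:5])=[CH2:6].O=[C:2]=[O:4]`

`CCC[C:8]1=[C:3](OC)[CH2:6][C:2](=O)[O:4][CH2:5]1>>CCC[C:8]([C:3](OC)=[CH2:6])=[CH2:5].O=[C:2]=[O:4]`

Each of the two reactions drawn here, read from left to right, is a retro-hetero-Diels-Alder loss of carbon dioxide from a 3,6-dihydro-2-pyranone to a diene.

The single change between the two structures is the group on C8: the 4-pyridyl member bears a pyridine ring, bound through the carbon opposite its nitrogen, and the propyl member bears a straight chain of three carbons. Everything else in the two reactants is the same. Each reactant is a six-membered cyclic ester. Around the ring, O4 links the carbonyl carbon C2 to the methylene carbon C5, C5 is bonded to C8, a double bond joins C8 to C3, which bears the methoxy group, and the methylene carbon C6 links C3 back to C2. In both reactions C6-C2 breaks and C5-O4 breaks, and no new bond joins atoms that were apart. C6-C3 rises to a double bond, C8-C5 rises to a double bond, O4-C2 rises to a double bond, and C3-C8 drops to a single bond. The varied group sits on a carbon of the ring's double bond, an atom that neither gains nor loses a neighbour; that carbon is bonded directly to C5, the atom that loses O4, and stands two bonds from C6. C2 leaves with O4 and the carbonyl oxygen as carbon dioxide. The remaining chain of four carbons, C6, C3, C8 and C5, is the diene, with methylene ends at C6 and C5, the methoxy group on C3 and the varied group on C8.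

The level B3LYP-D3(BJ)/def2-SVP and the gas phase hold for every barrier here; at 1.0 kcal/mol or less a gap counts as too close to call; either member's barrier starts from the reactant at its lowest located minimum; no structure is optimised anew for the other kind of energy: geometries and harmonic frequencies are those of B3LYP-D3(BJ)/def2-SVP; 298.15 K and 1 atm, ideal gas, are the conditions of the free energies.

The barriers in electronic energy are 31.8 kcal/mol for the 4-pyridyl member and 29.4 kcal/mol for the propyl member; the propyl member's is the lower by 2.4 kcal/mol.

The 4-pyridyl member's barrier stands at 30.2 kcal/mol and the propyl member's at 28.7 kcal/mol in free energy; between the two lies a gap of 1.5 kcal/mol, the propyl member being the lower.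

With the change of the kind of energy the 4-pyridyl member's barrier moves by -1.6 kcal/mol and the propyl member's by -0.7 kcal/mol; the gap between the two, counted as the propyl member's barrier less the 4-pyridyl member's, changes from -2.4 kcal/mol to -1.5 kcal/mol, by 0.9 kcal/mol.

Taking the counted pairs of the class together, 387 pairs of 306 reactions, a barrier's move has a median size of 2.1 kcal/mol, a gap's move one of 0.5 kcal/mol, and eight of ten gaps move by no more than 1.1 kcal/mol; where the gap is called in electronic energy, in 267 pairs, the order holds in free energy in 242, turns in 1 and is too close to call in 24; the count holds this pair too.

Where a further pair of the class comes in, the gap in electronic energy carries over to free energy as it is, within 1.1 kcal/mol in eight cases of ten; the barriers themselves move at least twice as far: 2.1 kcal/mol in the median against 0.5 kcal/mol; these numbers leave aside how near the harmonic treatment comes to the truth.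

This pair's own move of the gap, 0.9 kcal/mol, lies within the 1.1 kcal/mol of eight in ten; the pair's order holds: the propyl member has the lower barrier in electronic energy and in free energy.

How often such an estimate holds was counted on some computed cases of the class; for further cases it may hold less often.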